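Start with what sits on the alkyne carbons in `C[C:6]#[C:8]c1cc(F)cc(F)c1`: C6 carries a methyl group, and C8 carries the 3,5-difluorophenyl ring, with its two fluorines meta to the point of attachment. The azide `C[N:9]=[N+:7]=[N-:3]` has a methyl group on N9, and N3 is the end nitrogen with nothing on it. Two bonds form, N9-C6 and N3-C8, and the reaction as drawn is `C[N:9]=[N+:7]=[N-:3].C[C:6]#[C:8]c1cc(F)cc(F)c1>>C[n:9]1[n:7][n:3][c:8](-c2cc(F)cc(F)c2)[c:6]1C`. The second alkyne, `C[C:6]#[C:8]c1ncco1`, differs only in the group on C8, now an oxazol-2-yl ring joined through the carbon that stands between the ring nitrogen and the ring oxygen; its product is `Cc1c(-c2ncco2)nnn1C`. The one change sits directly on an atom that gains a bond.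

The forecaster reasoned that with a simple alkyl azide the main orbital interaction would run from the azide toward the alkyne. It reasoned that anything lowering the alkyne's empty orbital should lower the barrier. The forecaster thought the fluorines would leave the phenyl ring only somewhat electron-poor. It judged that the oxazole carbon at the attachment point would be strongly electron-deficient, and it expected that ring to conjugate directly with the alkyne as a good pi acceptor. The forecaster expected the oxazol-2-yl alkyne to react over the lower barrier, and it reasoned that the pull of the difluorophenyl group would keep the difference moderate.

What follows is electronic energy at ωB97M-V/def2-TZVP on geometries from B3LYP-D3(BJ)/def2-SVP in the gas phase wherever nothing else is named, with each barrier counted from the complex of the two partners. On the direction of the effect, the blind forecast that the oxazol-2-yl member would have the lower barrier holds: the barrier in electronic energy above the complex of the two partners at ωB97M-V/def2-TZVP//B3LYP-D3(BJ)/def2-SVP in the gas phase for the oxazol-2-yl member, 24.7 kcal/mol, is lower than that for the 3,5-difluorophenyl member, 26.0 kcal/mol. The blind forecast of 1.5 kcal/mol for the gap by which the oxazol-2-yl member would lie below the other, both barriers taken in electronic energy above the complex of the two partners at ωB97M-V/def2-TZVP//B3LYP-D3(BJ)/def2-SVP in the gas phase, came out 0.2 kcal/mol too large, which counts as a hit. Read from one member to the other, the barrier in electronic energy above the complex of the two partners at ωB97M-V/def2-TZVP//B3LYP-D3(BJ)/def2-SVP in the gas phase of the oxazol-2-yl member lies 1.3 kcal/mol below that of the 3,5-difluorophenyl member.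

Now the transition states, where the charges are IAO charges and the bond orders are of Wiberg's kind, in the IAO basis, at B3LYP-D3(BJ)/def2-SVP. The group stands on C8. The bond to ask about is N3-C8, and its partner is N9-C6. N3-C8 and N9-C6 are about equally far along at the transition state of the 3,5-difluorophenyl member. N9-C6 and N3-C8 are about equally far along at the transition state of the oxazol-2-yl member. The transition state is early in both members. The two members are about the same in the mean share of their change in bond order that the two forming bonds have made, the charge on N9 and the synchronicity, all at the transition state.

What differs starts at the carbon that carries the group: the charge on C8 at the transition state of the 3,5-difluorophenyl member, -0.08 e, is more positive than that at the transition state of the oxazol-2-yl member, -0.11 e. At the other two reacting atoms named here, the 3,5-difluorophenyl member has N3 with a charge of -0.16 e at the transition state of the 3,5-difluorophenyl member and C6 with a charge of 0.01 e. The oxazol-2-yl member has N3 with a charge of -0.14 e at the transition state of the oxazol-2-yl member and C6 with a charge of 0.03 e.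

At the far end of the path, the reaction energy in electronic energy between the minima at the two ends of the path at ωB97M-V/def2-TZVP//B3LYP-D3(BJ)/def2-SVP in the gas phase for the 3,5-difluorophenyl member, -70.1 kcal/mol, is higher than that for the oxazol-2-yl member, -73.8 kcal/mol. A second pair of barriers closes the comparison, and the 3,5-difluorophenyl member has a barrier of 22.5 kcal/mol in electronic energy above the complex of the two partners at B3LYP-D3(BJ)/def2-SVP in the gas phase for the 3,5-difluorophenyl member. Beside it, the oxazol-2-yl member has a barrier of 21.7 kcal/mol in electronic energy above the complex of the two partners at B3LYP-D3(BJ)/def2-SVP in the gas phase for the oxazol-2-yl member.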